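Notes to self on the regiochemistry fork, starting from what is drawn. The dipole `FC(F)(F)[C:3]#[N+:2][O-:8]` is a nitrile oxide: C3 carries a trifluoromethyl group, N2 has the formal positive charge and O8 the formal negative one. The partner `O=C1CCC[CH:5]=[C:6]1F` is a six-membered ring ketone with a ring double bond C5-C6. C6 carries a fluorine and is attached to the carbonyl carbon. C5 carries a hydrogen and is attached to a ring methylene group.

The fork is only about orientation. On path 2, C3-C6 forms and O8-C5 forms, giving `O=C1CCC[C@H:5]2[O:8][N:2]=[C:3](C(F)(F)F)[C@@:6]12F`. On path 1, C3-C5 forms and O8-C6 forms, giving `O=C1CCC[C@H]2C(C(F)(F)F)=NO[C@@]12F`. Either way the alkene double bond drops to a single bond, the carbon-nitrogen triple bond of the dipole is drawn as a double bond in the product, and a new five-membered ring is fused onto the six-membered one. In both paths the reacting atoms form a ring of five atoms at the transition state.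

What would one guess from the drawings alone? The forecaster reasoned that the dipole carbon with its trifluoromethyl group would meet too many substituents at the fluorinated carbon next to the carbonyl. It thought that the hydrogen-bearing carbon should be the roomier place for that end, and that the slim oxygen end should cope with the substituted carbon. The forecaster argued, mistakenly, that the polarity of the enone should also suit oxygen ending up on the carbon next to the carbonyl; the carbonyl in fact makes C5 the electrophilic carbon, the polar match for the nucleophilic oxygen. The forecaster expected that path 1 would have the lower barrier by a clear gap.

Convention before any energy: energies are given in electronic energy at ωB97M-V/def2-TZVP//B3LYP-D3(BJ)/def2-SVP in the gas phase, unless something else is named, and a barrier is counted from the separated molecules. On the barriers, the blind forecast that path 1 would have the lower barrier does not hold: the barrier in electronic energy above the separated molecules at ωB97M-V/def2-TZVP//B3LYP-D3(BJ)/def2-SVP in the gas phase on path 2, 12.7 kcal/mol, and that on path 1, 13.0 kcal/mol, are about the same. For the gap itself, the barrier in electronic energy above the separated molecules at ωB97M-V/def2-TZVP//B3LYP-D3(BJ)/def2-SVP in the gas phase of path 1 and that of path 2 lie 0.3 kcal/mol apart, which counts as about the same. My note on the outcome is that path 2 and path 1 lie too close to name a winner.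

Now each saddle point in turn. The optimised structure has 2.21 Å for C3-C6 and 2.31 Å for O8-C5 at the transition state of path 2. For the other orientation the geometry shows 2.14 Å for C3-C5 and 2.53 Å for O8-C6 at the transition state of path 1.

How far have the bonds come? For that, bond orders are Wiberg bond orders in the IAO basis, at B3LYP-D3(BJ)/def2-SVP. Side by side, the mean share of their change in bond order that the two forming bonds have made at the transition state of path 2, 27%, and that at the transition state of path 1, 24%, are about the same. As for the position along the path, the transition state is early in both paths.

What sets the two saddle points apart is how evenly the two new bonds develop. In the calculation, the synchronicity at the transition state of path 2, 0.93, is larger than that at the transition state of path 1, 0.63. Within the second orientation, at the transition state of path 1, C3-C5 is further along than O8-C6. I leave the same question open for path 2.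

Product side next. Computed for the two ring-fused adducts, the reaction energy in electronic energy between the separate, relaxed molecules of the two sides at ωB97M-V/def2-TZVP//B3LYP-D3(BJ)/def2-SVP in the gas phase on path 1, -56.4 kcal/mol, is lower than that on path 2, -50.3 kcal/mol.

One thing to remember when I come back to this is the picture at the level of the geometries: the barrier in electronic energy above the separated molecules at B3LYP-D3(BJ)/def2-SVP in the gas phase on path 2, 8.3 kcal/mol, is higher than that on path 1, 7.1 kcal/mol.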